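`C(C)(C)c1cccc(C(C)C)c1N[C:12]([NH:1][c:7]1[n:6]c2[c:4]([cH:2]ccc2)[n:11]1-[c:10]1[c:3]([Cl:9])ccc[n:5]1)=O`

The bond N11-C10 is where my eye goes first. `C(C)(C)c1cccc(C(C)C)c1N[C:12]([NH:1][c:7]1[n:6]c2[c:4]([cH:2]ccc2)[n:11]1-[c:10]1[c:3]([Cl:9])ccc[n:5]1)=O` N11 sits in a five-membered ring, between C7 and C4, and that ring is fused to a benzene ring. C10 sits in a six-membered ring, between N5 and C3. The motion is a biaryl-type turn through the plane. I check what flanks the bond. Next to the axis, C4 belongs to a fused ring, C7 bears a nitrogen substituent, N5 is bare and C3 bears a chlorine. That nitrogen is N1. It carries H1 and leads through the carbonyl carbon C12 to a further nitrogen, and from there to a benzene ring with two isopropyl groups. The group joined through N1-C7 turns as well. On the other side, H2 sits on the benzene carbon beside C4, and Cl9 is the chlorine on C3.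

The drawing leaves me with questions. Which atoms face each other when the rings pass through the plane? How far from flat do the rings sit on either side of the passage? Does the angle at C10 open up on the way through? How near does H1 get to N5, and what comes near Cl9? What does the passage cost, and does the end sit above the start?

I need a source for the numbers. Behind both geometries and energies stands a neural network potential, OrbMol v2. I start with the shape. In the flat form C7 lines up with N5, and C4 with C3. The twist of one ring against the other reads 14° in the transition structure, against about 50° in the first minimum and about 60° in the second minimum. The torsion angle C7-N11-C10-C3 is 174° at the transition state. The angle N11-C10-C3 is 122° in the first minimum, 130° in the transition state and 121° in the second minimum. Now I follow the contacts. At the transition state, where C7 meets N5, H1···N5 is down to 1.89 Å. On the edge where C4 faces C3, the closest contact at the transition state is H2···Cl9 at 2.31 Å. H1···N5 moves from 2.2 Å in the first minimum to 1.9 Å at the saddle point and to 3.0 Å in the second minimum.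

Next come the energies, and I note their pedigree. The potential was built to copy ωB97M-V/def2-TZVPD. I fix my reference point. Barriers count from the starting form, as gas-phase electronic energy, if nothing else is said. The passage costs a 17.7 kcal/mol barrier in electronic energy. A single starting conformer underlies the barrier. The end lies 1.1 kcal/mol above the start in electronic energy. My tally also gives 16.6 kcal/mol in electronic energy for the reverse step. Then I write down 18.9 kcal/mol as the free energy of activation at 298 K (low modes treated after Grimme). In free energy at 298 K, the end minus the start is 2.6 kcal/mol. One last entry marks the edge of my map. Only this passage was computed, not the one that brings C7 past C3.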